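Question: which numbers can all be quoted as the barrier of the step `C[S-:2].[CH3:6][Br:1]>>C[S:2][CH3:6].[Br-:1]`, and how do they differ?

Read the structures as drawn. In `C[S-:2]` the sulfur S2 carries the formal negative charge and has one methyl group as its only neighbour. In `[CH3:6][Br:1]` the carbon C6 bears three hydrogens and the bromine Br1, and nothing else. The S2-C6 bond forms and the C6-Br1 bond breaks, which leaves the thioether `CSC` and the free anion `[Br-]`.

The forecaster reasoned that a methyl carbon should offer an open approach to the incoming sulfur. It reasoned that bromide should leave readily, since its bond to carbon was thought to be weak and its charge would spread over a polarizable atom. The thiolate was expected to be a soft and quick nucleophile that a polar aprotic medium would stabilise only weakly. A low barrier was therefore expected. For the reaction energy the forecaster assumed that the two anions would be solvated to a like degree, so that the exchange of bonds should decide and should favour the thioether.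

An energy needs a convention: barriers are counted from the separated molecules; the geometries were optimised in that medium too; unless something else is named they are given in electronic energy, in a conductor-like polarizable continuum model of acetonitrile, at ωB97M-V/def2-TZVP//B3LYP-D3(BJ)/ma-def2-SVP (with p functions on hydrogen). For the saddle point the calculation finds a barrier in electronic energy above the separated molecules at ωB97M-V/def2-TZVP//B3LYP-D3(BJ)/ma-def2-SVP (with p functions on hydrogen) in a conductor-like polarizable continuum model of acetonitrile that comes to 7.7 kcal/mol. The blind forecast of 10.0 kcal/mol for the barrier in electronic energy above the separated molecules at ωB97M-V/def2-TZVP//B3LYP-D3(BJ)/ma-def2-SVP (with p functions on hydrogen) in a conductor-like polarizable continuum model of acetonitrile was 2.3 kcal/mol too high. Between the two sides lies a reaction energy in electronic energy between the separate, relaxed molecules of the two sides at ωB97M-V/def2-TZVP//B3LYP-D3(BJ)/ma-def2-SVP (with p functions on hydrogen) in a conductor-like polarizable continuum model of acetonitrile that comes to -40.9 kcal/mol. On that quantity, the blind forecast of -25.0 kcal/mol for the reaction energy in electronic energy between the separate, relaxed molecules of the two sides at ωB97M-V/def2-TZVP//B3LYP-D3(BJ)/ma-def2-SVP (with p functions on hydrogen) in a conductor-like polarizable continuum model of acetonitrile was 15.9 kcal/mol too high.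

Now the kind of energy, with the zero kept where it is. As a start, going from electronic energy to electronic energy with zero-point energy at B3LYP-D3(BJ)/ma-def2-SVP (with p functions on hydrogen) in a conductor-like polarizable continuum model of acetonitrile moves the barrier, counted from the separated molecules, by 0.1 kcal/mol, which counts as about the same. The enthalpy of activation is the difference in enthalpy between the transition state and the chosen starting point, that is, the electronic energy with zero-point and thermal contributions added on both sides. For this step, going from electronic energy to enthalpy at B3LYP-D3(BJ)/ma-def2-SVP (with p functions on hydrogen) in a conductor-like polarizable continuum model of acetonitrile moves the barrier, counted from the separated molecules, by 0.2 kcal/mol, which counts as about the same. The harmonic free energy comes next: going from electronic energy to free energy (harmonic, 1 atm) at B3LYP-D3(BJ)/ma-def2-SVP (with p functions on hydrogen) in a conductor-like polarizable continuum model of acetonitrile raises the barrier, counted from the separated molecules, by 7.8 kcal/mol. With the other treatment of the low modes, going from electronic energy to free energy (low modes after Grimme, 1 atm) at B3LYP-D3(BJ)/ma-def2-SVP (with p functions on hydrogen) in a conductor-like polarizable continuum model of acetonitrile raises the barrier, counted from the separated molecules, by 8.4 kcal/mol. Changing the standard state as well leads to a barrier in free energy (low modes after Grimme, 1 M) above the separated molecules at ωB97M-V/def2-TZVP//B3LYP-D3(BJ)/ma-def2-SVP (with p functions on hydrogen) in a conductor-like polarizable continuum model of acetonitrile that comes to 14.1 kcal/mol.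

Last, the starting point of the count. With the second starting point, the computed value is a barrier in electronic energy above the complex of the two partners at ωB97M-V/def2-TZVP//B3LYP-D3(BJ)/ma-def2-SVP (with p functions on hydrogen) in a conductor-like polarizable continuum model of acetonitrile that comes to 9.4 kcal/mol. The same saddle point also has a barrier in free energy (low modes after Grimme, 1 M) above the complex of the two partners at ωB97M-V/def2-TZVP//B3LYP-D3(BJ)/ma-def2-SVP (with p functions on hydrogen) in a conductor-like polarizable continuum model of acetonitrile that comes to 10.7 kcal/mol. At the level of the geometries, counted from the complex of the two partners the barrier in electronic energy at B3LYP-D3(BJ)/ma-def2-SVP (with p functions on hydrogen) in a conductor-like polarizable continuum model of acetonitrile is 1.6 kcal/mol higher than counted from the separated molecules. One caution: in a basis of this size each partner borrows the other's basis functions once the two are close, which lowers the complex and the transition state by a few kcal/mol against the separated molecules (basis-set superposition).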